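`C[Si](C)(C)[N:3]=[N+:9]=[N-:2].C/[CH:4]=[CH:6]/C#N`

Which bonds have to be made and broken among the labelled atoms N3, N9, N2, C4 and C6 in `C[Si](C)(C)[N:3]=[N+:9]=[N-:2].C/[CH:4]=[CH:6]/C#N>>C[Si](C)(C)[N:3]1[N:9]=[N:2][C@H:4](C)[C@H:6]1C#N`? The step drawn here, read from left to right, is a 1,3-dipolar cycloaddition of an azide to an alkene.

Two bonds have to be made, N3-C6 and N2-C4, and no bond breaks outright as drawn. N3-N9 drops to a single bond, and C6-C4 drops to a single bond. N9-N2 is drawn double on both sides of the arrow.

The azide `C[Si](C)(C)[N:3]=[N+:9]=[N-:2]` is trimethylsilyl azide: a silicon atom carries three methyl groups and N3, and N3 stands at the silicon end of the nitrogen chain N3, N9, N2. As drawn, N9 carries the formal positive charge and N2, at the open end of the chain, the formal negative charge. The alkene `C/[CH:4]=[CH:6]/C#N` has its double bond between C4 and C6. Each of these two carbon atoms carries one hydrogen; C4 also bears a methyl group, and C6 bears a cyano group.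

The two ends of the azide meet the two ends of the alkene in a definite way: N3, the nitrogen bearing silicon, bonds to C6, the carbon bearing the cyano group, and N2 bonds to C4, the carbon bearing the methyl group. At the saddle point the reacting atoms form a ring of five atoms.

The product `C[C@H:4]1[N:2]=[N:9][N:3]([Si](C)(C)C)[C@@H:6]1C#N` holds a new five-membered ring of N3, N9, N2, C4 and C6 and carries no formal charges; N3 bears the trimethylsilyl group, and C4 and C6 are drawn as stereocentres.

The geometries come from B3LYP-D3(BJ)/def2-SVP; the barriers, electronic energies in the gas phase, count from the separated molecules. Between M06-2X/def2-TZVP and ωB97M-V/def2-TZVP this step's barrier moves by -2.4 kcal/mol: from 23.9 kcal/mol to 21.5 kcal/mol. Of its class 443 steps are computed alike: for them that move has a median of -2.4 kcal/mol, and eight of ten lie between -2.7 kcal/mol and -1.9 kcal/mol: this step lies inside that span. Add the class's median to a barrier at M06-2X/def2-TZVP: in eight of ten or more of these steps the sum lay within 0.5 kcal/mol of the barrier at ωB97M-V/def2-TZVP; on a next step of the class allow for as much. Held against this step: the sum, 21.5 kcal/mol, lies 0.0 kcal/mol from the barrier at ωB97M-V/def2-TZVP, 21.5 kcal/mol: inside the allowance.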